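Student: Where along its path does the saddle point of this step lie, and how does that stand among the steps of its kind?

Tutor: Let us begin at the reactant end of the path, before any bond has started to change, with a six-membered carbon ring that carries one silicon group. The reaction as drawn is `C[Si](C)(C)[C:2]1=[CH:6][CH:9]=[CH:7]C[CH2:1]1>>C[Si](C)(C)[C:2]1=[CH:1]C[CH2:7][CH:9]=[CH:6]1`. The step drawn here, read from left to right, is a [1,5]-sigmatropic hydrogen shift.

Take the reactant atom by atom. The ring holds C1, C2, C6, C9, C7 and one unlabelled methylene carbon, which stands between C7 and C1. C2 and C6 share a double bond, C9 and C7 share a second one, and the single bond C6-C9 links the two, so the double bonds are conjugated. C1 is also a methylene carbon, and H1 is one of its two hydrogens. C6, C9 and C7 each carry one hydrogen. C2 carries none; it bears the trimethylsilyl group, a silicon atom with three methyl groups on it, and it is the ring neighbour of C1. The carbon that gives up H1 therefore stands directly next to the carbon with the silyl group. C7, the carbon that receives H1, bears no group other than its hydrogen, and C1 bears hydrogens alone.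

Now read the changes from left to right. The H1-C1 bond breaks, and the H1-C7 bond forms, which turns C7 into a methylene carbon. Four ring bonds change their order. C1-C2 rises to a double bond, and so does C6-C9. C2-C6 drops to a single bond, and so does C9-C7. No carbon-carbon bond forms or breaks, so the ring stays six-membered, and C1 and C7 remain linked through the unlabelled methylene carbon.

The product is again a ring with two conjugated double bonds, now between C1 and C2 and between C6 and C9, with the single bond C2-C6 linking them. The trimethylsilyl group stays on C2 from one end of the step to the other. In the reactant, C2 is an outer carbon of the conjugated double bonds; in the product, it is an inner one.

Counted from the minimum at the reactant end of the path, the energies are electronic, at B3LYP-D3(BJ)/def2-SVP in the gas phase; how far a bond has come is measured by the share made of its change in Wiberg bond order from end to end of the path. The barrier comes to 43.3 kcal/mol, the reaction energy to +0.8 kcal/mol. The saddle point has H1-C7 at 1.51 Å (bond order 0.44) and H1-C1 at 1.52 Å (bond order 0.43). On the mean the two forming and breaking bonds have come 50% of their way at the saddle point; the 508 steps of its class computed alike show a median of 49%, eight of ten between 47% and 51%: this step lies at the upper edge of that span, within a point of its end. Up to a reaction energy of -3.4 kcal/mol, their median, these steps make up the half with the lower reaction energies, with saddle points at a median of 49%; the other half at 50%: within a point of each other: in this class the two halves do not part; this step is of the half with the higher reaction energies. Three classes, computed alike and ordered by their median reaction energies, each with that median and, behind it, the median of how far the bonds have come at its saddle points: a 1,3-dipolar cycloaddition of an azomethine imine to an alkyne, 57 steps: -58.7 kcal/mol, 24%; a 1,3-dipolar cycloaddition of an azimine to an alkene, 45 steps: -26.9 kcal/mol, 39%; this step's class, 508 steps: -3.4 kcal/mol, 49%. Within 2 points of the median of this step's class: there lie eight of ten or more of its steps, and so much a next step of the class has to allow for.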